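Let me read the structures as drawn. The reaction is `CC(C)[C:6]1=[CH:8][CH:2]=[CH:1][C@@H:3]1[SiH3:7]>>CC(C)[C@@:6]1([SiH3:7])[CH:8]=[CH:2][CH:1]=[CH:3]1`. The ring has five carbons. The silyl group sits on C3, the one saturated ring carbon. The isopropyl group sits on C6, the ring neighbour of C3, and C6 is a double-bond carbon. On the right, C6 carries both groups and C3 carries a hydrogen.

As drawn, from left to right, this step is a [1,5]-sigmatropic shift of a silyl group around a cyclopentadiene ring.

I commit to the bond changes. Si7-C3 breaks and Si7-C6 forms. C3-C1 rises to a double bond, and so does C8-C2. C6-C8 drops to a single bond, and so does C2-C1.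

Now, how hard should this be? The forecaster reasoned that a silyl group would migrate easily on its long, bendable bond to carbon. It expected a penalty at C6, which would become a quaternary carbon bearing silicon and a branched alkyl group. The forecaster thought that alkyl groups would prefer the double-bond carbons of the ring. It also thought that silyl groups would prefer the saturated corner. The forecaster concluded that the reactant should already have both groups in their preferred places. The step should therefore run uphill. The barrier should be that of an easy silyl shift plus a penalty for the substituted terminus and the uphill character.

I need an energy now. Barriers are counted from the reactant at its lowest located minimum; unless something else is named they are given in electronic energy, in the gas phase, at ωB97M-V/def2-TZVP//B3LYP-D3(BJ)/def2-SVP. For the climb, the calculation gives a barrier in electronic energy above the reactant at its lowest located minimum at ωB97M-V/def2-TZVP//B3LYP-D3(BJ)/def2-SVP in the gas phase that comes to 13.1 kcal/mol.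

The blind forecast of 17.0 kcal/mol for the barrier in electronic energy above the reactant at its lowest located minimum at ωB97M-V/def2-TZVP//B3LYP-D3(BJ)/def2-SVP in the gas phase was 3.9 kcal/mol too high.

What do other levels give on the same structures? With the saddle point and the minima on both sides kept as optimised at B3LYP-D3(BJ)/def2-SVP, the barrier in electronic energy above the reactant at its lowest located minimum in the gas phase comes to 14.7 kcal/mol at B3LYP-D3(BJ)/def2-SVP, 12.1 kcal/mol at PBE0-D3(BJ)/def2-SVP, 11.8 kcal/mol at PBE0-D3(BJ)/def2-TZVP and 13.1 kcal/mol at ωB97M-V/def2-TZVP.

I take the shifts one at a time. Set against B3LYP-D3(BJ)/def2-SVP, PBE0-D3(BJ)/def2-SVP//B3LYP-D3(BJ)/def2-SVP lowers the barrier, counted from the reactant at its lowest located minimum, by 2.7 kcal/mol, both in electronic energy in the gas phase. Then the other basis set: set against B3LYP-D3(BJ)/def2-SVP, PBE0-D3(BJ)/def2-TZVP//B3LYP-D3(BJ)/def2-SVP lowers the barrier, counted from the reactant at its lowest located minimum, by 2.9 kcal/mol, both in electronic energy in the gas phase.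

Where does the step lead? I start with a reaction energy in electronic energy between the minima at the two ends of the path at B3LYP-D3(BJ)/def2-SVP in the gas phase that comes to 3.7 kcal/mol. I next note a reaction energy in electronic energy between the minima at the two ends of the path at ωB97M-V/def2-TZVP//B3LYP-D3(BJ)/def2-SVP in the gas phase that comes to 3.3 kcal/mol. The calculation also has a reaction energy in electronic energy between the separate, relaxed molecules of the two sides at ωB97M-V/def2-TZVP//B3LYP-D3(BJ)/def2-SVP in the gas phase that comes to 3.3 kcal/mol.

The blind forecast of 4.0 kcal/mol for the reaction energy in electronic energy between the separate, relaxed molecules of the two sides at ωB97M-V/def2-TZVP//B3LYP-D3(BJ)/def2-SVP in the gas phase was 0.7 kcal/mol too high, which counts as a hit.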